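Bonds first, I tell myself. Here is my step: `[Pd+:2]<-1(<-[P:6](c2ccccc2)(CC[P:3]1(c1ccccc1)c1ccccc1)c1ccccc1)[CH2:4][CH2:1]c1cncc(c1NC(c1c2c(nc(cc2)C)c(OC)cc1)=O)Cl>>[PdH+:2]<-1<-2(<-[CH2:4]=[CH:1]2c2c(NC(=O)c3c4c(c(cc3)OC)nc(C)cc4)c(cnc2)Cl)<-[P:6](CC[P:3]1(c1ccccc1)c1ccccc1)(c1ccccc1)c1ccccc1` As drawn, Pd2-H1 forms, and C1-H1 breaks; C1 joins Pd2 as part of the bound alkene. The step is the loss of a beta hydrogen from a cationic palladium alkyl to the metal. Now I read what sits on the metal. In the starting complex Pd2 holds bis(diphenylphosphino)ethane. C4 is bonded to Pd2, and C1 is bonded to C4. C1 carries a pyridine ring. That ring holds an amide on the carbon beside the attachment and a chloro group on the carbon after that. The amide leads out to a quinoline ring with methoxy and methyl groups. At the start H1 and C1 are held by Pd2 in an agostic contact, which the drawing omits. The system is a cation with one charge, treated without a counterion. On Pd2, C4 lies opposite P6 at the start and the former H1 opposite P3 at the end, and no rearranged form was computed. The origin of energies and coordinates is OrbMol v2, a neural network potential.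

The forecaster had the kind of step, the drawing and a short note on the start, and no number. It reasoned that the start already lay far along the path, with H1 and C1 lying against a cationic palladium and the carbon-hydrogen bond weakened. Only a short slide of H1 onto the metal remained, and with no ligand leaving and no site opening, it judged the barrier small. It then weighed the finish, where the hydride sat in a costly place opposite P3 and the alkene opposite P6 donated less than C4 had, and it put the product slightly uphill. The ring on C1, crowded by the amide beside it, seemed likely to twist and give the alkene little help, and crowding against the phenyl groups on phosphorus added a little more cost. A mildly uphill step, it concluded, had a late saddle near the product, with Pd2-H1 almost a full bond and C1-H1 largely broken.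

Now I turn to the calculation. OrbMol v2 imitates ωB97M-V/def2-TZVPD; a small network taught at this level on similar steps corrected the electronic energies. I read the energies next. The zero is the first minimum, in gas-phase electronic energy, if nothing else is said. The step crosses a 6.1 kcal/mol barrier in electronic energy. The barrier rests on one starting conformer. For the barrier in electronic energy the forecast was 5.5 kcal/mol, 0.6 kcal/mol too low. The step ends 2.1 kcal/mol above its start in electronic energy. On end minus start in electronic energy the forecaster named 3.5 kcal/mol, which is 1.4 kcal/mol too high. I also get a free energy barrier of 5.3 kcal/mol at 298 K and one atmosphere (low modes after Grimme). Thermal terms come from the uncorrected potential. In free energy at 298 K, end minus start is 2.0 kcal/mol. The electronic energies contain no zero-point energy, while a hydrogen moves in this step.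

Where does the moving hydrogen sit along the way? C1-H1 goes from 1.18 Å at the outset to 1.71 Å at the top. For C1-H1 at the saddle point the guess was 1.52 Å, 0.19 Å too short. Pd2-H1 is 1.59 Å at the top and 1.56 Å at the finish. The guess for Pd2-H1 at the saddle point, 1.61 Å, proved 0.02 Å too long. Next I follow the carbons. At the outset Pd2-C1 is 2.35 Å, at the top 2.28 Å. At the top Pd2-C4 comes to 2.16 Å; it is 2.03 Å at the outset and 2.29 Å at the finish. At the top C4-C1 reads 1.40 Å; it is 1.50 Å at the outset and 1.37 Å at the finish. Then I follow the phosphorus atoms. At the outset Pd2-P3 is 2.27 Å, at the top 2.35 Å, at the finish 2.40 Å. Pd2-P6 runs from 2.36 Å through 2.29 Å at the top to 2.25 Å. Last, I check the angle at the metal. The angle P6-Pd2-H1 moves from 91° at the top to 79° at the finish.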